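In `CCO[C:4](=O)[O:1]/[C:8](C)=[CH:9]\[C:2](CC)=[O:6]>>CCO[C:4](=O)[O:6]/[C:2](CC)=[CH:9]\[C:8](C)=[O:1]`, the bond you have to make is O6-C4 and the bond you have to break is O1-C4. As drawn, from left to right, this step is a 1,5-shift of an acyl group between the two oxygens of an enol ester of a 1,3-dicarbonyl compound.

What is the reactant? Read along its chain from the ethyl group of the ethoxy end. The ethoxy group sits on C4, and C4 also carries a doubly bonded oxygen and a single bond to O1, so C4 is a carbonate carbon with three oxygens around it. O1 is bonded to C8, which bears a methyl group and stands in a double bond to C9. C9 bears one hydrogen and is joined by a single bond to C2. C2 bears an ethyl group and a doubly bonded oxygen, O6. You therefore have an enol carbonate at the methyl end and a ketone at the ethyl end of an open chain of five atoms: O1, C8, C9, C2, O6.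

What has to change along that chain? O6-C4 forms and O1-C4 breaks, as you saw. Between those two oxygens, the bonds change their order: C8-O1 rises to a double bond, C9-C8 drops to a single bond, C2-C9 rises to a double bond, and O6-C2 drops to a single bond. Is anything else at the reacting atoms touched? C4 keeps its ethoxy group and its doubly bonded oxygen, and C9 keeps its one hydrogen.

And what is new in the product? The ethoxycarbonyl group now stands on O6, C2 bears the ethyl group and the enol oxygen, and C8, with its methyl group, is a ketone carbon whose carbonyl oxygen is O1.

Geometries from B3LYP-D3(BJ)/def2-SVP; on them electronic energies in the gas phase, barriers from the reactant at its lowest located minimum. At M06-2X/def2-TZVP this step's barrier is 22.9 kcal/mol, at ωB97M-V/def2-TZVP 20.6 kcal/mol: a move by -2.3 kcal/mol. The 160 steps of its class computed alike show -2.1 kcal/mol in the median for that change, eight of ten between -2.6 kcal/mol and -1.7 kcal/mol: this step lies inside that span. Add the class's median to a barrier at M06-2X/def2-TZVP: in eight of ten or more of these steps the sum lay within 0.5 kcal/mol of the barrier at ωB97M-V/def2-TZVP; on a next step of the class allow for as much. Tried on this step: 20.8 kcal/mol expected, 20.6 kcal/mol found at ωB97M-V/def2-TZVP: off by 0.2 kcal/mol, inside the allowance.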